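Question: what is the barrier of the step below, and how far does that number depend on the level of theory and the medium chosen for one and the same saddle point?

The step, as drawn, is `C[C:10]#[N+:4][CH-:3]/[C:5](C)=[C:2](/c1cccc(Cl)c1)[CH3:9]>>C/[CH:10]=[N:4]/[CH:3]=[C:5](/C)[C:2](c1cccc(Cl)c1)=[CH2:9]`. On the left, C10 carries a methyl group and stands in a triple bond to N4, which bears the formal positive charge. C3 bears the formal negative charge and one hydrogen. It is joined to C5, which carries a second methyl group. C5 is double-bonded to C2, and C2 holds a phenyl ring with a chlorine atom in the meta position. C2 also holds the methyl group C9, and H9 is one of its hydrogens. As drawn, from left to right, this step is a [1,6] shift of hydrogen from a methyl group, cis to the dipole on the far carbon of the vinyl group, to the nitrile carbon of a C-vinyl nitrile ylide, giving a 2-azatriene. Reading the two sides against each other, H9-C9 breaks and H9-C10 forms. C9-C2 rises to a double bond, C2-C5 drops to a single bond, C5-C3 rises to a double bond and N4-C10 drops to a double bond. The product carries no formal charges as drawn.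

Three things are open. How high does the saddle point lie above the reactant? How far does that height move between levels on unchanged geometries, and how far with a continuum medium around the molecule? Where does the step end?

For the height itself, what follows is electronic energy at ωB97M-V/def2-TZVP on geometries from B3LYP-D3(BJ)/def2-SVP in the gas phase, with each barrier counted from the reactant at its lowest located minimum, wherever nothing else is named. This hydrogen shift comes out with a barrier of 13.8 kcal/mol at ωB97M-V/def2-TZVP//B3LYP-D3(BJ)/def2-SVP in the gas phase, in electronic energy, above the reactant at its lowest located minimum.

The same geometries can be taken to other functionals and basis sets. On the geometries optimised at B3LYP-D3(BJ)/def2-SVP, the saddle point's and those of the minima on both sides, the barrier in electronic energy above the reactant at its lowest located minimum in the gas phase comes to 11.3 kcal/mol at B3LYP-D3(BJ)/def2-SVP, 12.9 kcal/mol at B3LYP/6-31G(d), 12.6 kcal/mol at B3LYP-D3(BJ)/def2-TZVP, 15.1 kcal/mol at M06-2X/def2-TZVP and 13.8 kcal/mol at ωB97M-V/def2-TZVP.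

Each of these can also be read as a move away from the level of the geometries themselves. To begin with, set against B3LYP-D3(BJ)/def2-SVP, B3LYP/6-31G(d)//B3LYP-D3(BJ)/def2-SVP raises the barrier, counted from the reactant at its lowest located minimum, by 1.6 kcal/mol; both barriers are in electronic energy in the gas phase. Next, set against B3LYP-D3(BJ)/def2-SVP, B3LYP-D3(BJ)/def2-TZVP//B3LYP-D3(BJ)/def2-SVP raises the barrier, counted from the reactant at its lowest located minimum, by 1.3 kcal/mol; both barriers are in electronic energy in the gas phase. Then, set against B3LYP-D3(BJ)/def2-SVP, M06-2X/def2-TZVP//B3LYP-D3(BJ)/def2-SVP raises the barrier, counted from the reactant at its lowest located minimum, by 3.8 kcal/mol; both barriers are in electronic energy in the gas phase.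

What remains is the surrounding medium, and four continuum models speak to it. Taking them in turn, at B3LYP-D3(BJ)/def2-SVP, in electronic energy, a conductor-like polarizable continuum model of acetonitrile in place of the gas phase moves the barrier, counted from the reactant at its lowest located minimum, by 0.9 kcal/mol: the two values count as about the same. Second, at B3LYP-D3(BJ)/def2-SVP, in electronic energy, the SMD (solvation model based on density) continuum model of acetonitrile in place of the gas phase raises the barrier, counted from the reactant at its lowest located minimum, by 1.6 kcal/mol. Third, at B3LYP-D3(BJ)/def2-SVP, in electronic energy, a conductor-like polarizable continuum model of toluene in place of the gas phase moves the barrier, counted from the reactant at its lowest located minimum, by 0.5 kcal/mol: the two values count as about the same. Fourth, at B3LYP-D3(BJ)/def2-SVP, in electronic energy, the SMD (solvation model based on density) continuum model of toluene in place of the gas phase raises the barrier, counted from the reactant at its lowest located minimum, by 1.2 kcal/mol.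

That leaves the end of the path, the product on the right of the drawing. The step has a -20.4 kcal/mol reaction energy at B3LYP-D3(BJ)/def2-SVP in the gas phase, in electronic energy, between the minima at the two ends of the path. The calculation also finds a -26.3 kcal/mol reaction energy at ωB97M-V/def2-TZVP//B3LYP-D3(BJ)/def2-SVP in the gas phase, in electronic energy, between the minima at the two ends of the path.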